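`O=[C:3]=[C:7](F)F.Cl[C:2]#[CH:4]`

Two fluorines sit on C7 of the ketene `O=[C:3]=[C:7](F)F`, and C3, joined to C7, carries the oxygen. In the alkyne `[CH:4]#[C:2]Cl`, chlorine sits on C2 and hydrogen on C4. The reaction as drawn is `O=[C:3]=[C:7](F)F.Cl[C:2]#[CH:4]>>O=[C:3]1[C:7](F)(F)[CH:4]=[C:2]1Cl`.

As drawn, from left to right, this step is a [2+2] cycloaddition of a ketene with an alkyne to a cyclobutenone.

C3-C2 and C7-C4 are the two bonds that form, C7-C3 drops to a single bond, and C2-C4 drops from a triple to a double bond. The product `O=C1C(Cl)=CC1(F)F` contains a four-membered ring.

The forecaster expected the two fluorines to leave C3 very electron-poor, which should lower the barrier. The forecaster thought that this orientation would put developing positive character on C4 rather than next to the chlorine. It expected a barrier somewhat above that of a well-matched alkene partner. The forecaster assumed that an alkyne would also be a slightly poorer partner than an alkene. For the overall energy, the forecaster expected a strongly downhill reaction because two pi bonds would give way to two new single bonds. It reasoned that the fluorines would also be better placed on a saturated carbon. It expected the four-membered ring to offset part of this.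

Any number needs a stated convention: the level is ωB97M-V/def2-TZVP//B3LYP-D3(BJ)/def2-SVP in the gas phase and the energies are given in electronic energy, unless something else is named; a barrier is counted from the separated molecules. The calculation gives a barrier in electronic energy above the separated molecules at ωB97M-V/def2-TZVP//B3LYP-D3(BJ)/def2-SVP in the gas phase that comes to 12.6 kcal/mol. On the height of the climb, the blind forecast of 24.0 kcal/mol for the barrier in electronic energy above the separated molecules at ωB97M-V/def2-TZVP//B3LYP-D3(BJ)/def2-SVP in the gas phase lies 11.4 kcal/mol over the calculated value.

The count can also begin elsewhere. Starting from the complex of the two partners, the same saddle point stands at a barrier in electronic energy above the complex of the two partners at ωB97M-V/def2-TZVP//B3LYP-D3(BJ)/def2-SVP in the gas phase that comes to 14.8 kcal/mol. Counted from the complex of the two partners the barrier in electronic energy at B3LYP-D3(BJ)/def2-SVP in the gas phase is 3.9 kcal/mol higher than counted from the separated molecules. The depth of the complex is no sharp number here: in a double-zeta basis close partners borrow each other's basis functions, and that lowers both the complex and the transition state by a few kcal/mol against the separated molecules.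

A further variable is the method applied to fixed structures. Keeping the structures of the saddle point and of the minima on both sides as B3LYP-D3(BJ)/def2-SVP gave them, the barrier in electronic energy above the separated molecules in the gas phase is 7.9 kcal/mol at B3LYP-D3(BJ)/def2-SVP, 10.1 kcal/mol at B3LYP/6-31G(d), 11.2 kcal/mol at M06-2X/6-311+G(d,p), 12.8 kcal/mol at M06-2X/def2-TZVP and 12.6 kcal/mol at ωB97M-V/def2-TZVP. Each shift can be stated on its own. Set against B3LYP-D3(BJ)/def2-SVP, B3LYP/6-31G(d)//B3LYP-D3(BJ)/def2-SVP raises the barrier, counted from the separated molecules, by 2.2 kcal/mol, both in electronic energy in the gas phase. Likewise, set against B3LYP-D3(BJ)/def2-SVP, M06-2X/6-311+G(d,p)//B3LYP-D3(BJ)/def2-SVP raises the barrier, counted from the separated molecules, by 3.3 kcal/mol, both in electronic energy in the gas phase. Finally, set against B3LYP-D3(BJ)/def2-SVP, M06-2X/def2-TZVP//B3LYP-D3(BJ)/def2-SVP raises the barrier, counted from the separated molecules, by 4.9 kcal/mol, both in electronic energy in the gas phase.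

The step leads to the cyclobutenone. The path ends with a reaction energy of -75.5 kcal/mol in electronic energy between the minima at the two ends of the path at ωB97M-V/def2-TZVP//B3LYP-D3(BJ)/def2-SVP in the gas phase. The optimisation method gives a reaction energy of -73.7 kcal/mol in electronic energy between the minima at the two ends of the path at B3LYP-D3(BJ)/def2-SVP in the gas phase. The free molecules show a reaction energy of -77.8 kcal/mol in electronic energy between the separate, relaxed molecules of the two sides at ωB97M-V/def2-TZVP//B3LYP-D3(BJ)/def2-SVP in the gas phase. The blind forecast of -48.0 kcal/mol for the reaction energy in electronic energy between the separate, relaxed molecules of the two sides at ωB97M-V/def2-TZVP//B3LYP-D3(BJ)/def2-SVP in the gas phase lies 29.8 kcal/mol over the calculated value.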